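`COc1ccc([C:8]2=[CH:4][CH2:2][S:5](=O)(=O)[C@H:3]2C)cc1`

C8 carries the methoxyphenyl group and is joined by the ring double bond to C4. C3, the other ring neighbour of C8, carries a methyl group and a hydrogen and is bonded to sulfur. C2 is a ring methylene, also bonded to sulfur, and C4 carries one hydrogen. S5 holds two oxygens. The ring is five-membered: C8, C4, C2, S5, C3.

Here is the step as drawn: `COc1ccc([C:8]2=[CH:4][CH2:2][S:5](=O)(=O)[C@H:3]2C)cc1>>COc1ccc(/[C:8]([CH:4]=[CH2:2])=[CH:3]/C)cc1.O=[S:5]=O`.

The step drawn here, read from left to right, is a cheletropic loss of sulfur dioxide from a 3-sulfolene to a diene.

Reading the two sides against each other: C2-S5 and C3-S5 break, and S5 leaves with both of its oxygens. C2-C4 rises to a double bond, C8-C3 rises to a double bond, and C4-C8 drops to a single bond.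

Open questions. How high is the saddle point between these two ends? What is the energy difference from end to end? And how far do those two numbers differ from level to level?

The saddle point and the minima on both sides were optimised at B3LYP-D3(BJ)/def2-SVP, and each other level in these notes is a single point on those geometries.

Energies are given in electronic energy at B3LYP-D3(BJ)/def2-SVP in the gas phase, unless something else is named, and a barrier is counted from the minimum at the reactant end of the path.

Start at the geometry's own level, which has a barrier of 23.1 kcal/mol in electronic energy above the minimum at the reactant end of the path at B3LYP-D3(BJ)/def2-SVP in the gas phase. The two ends of the step are separated by a reaction energy in electronic energy between the minima at the two ends of the path at B3LYP-D3(BJ)/def2-SVP in the gas phase that comes to 3.5 kcal/mol.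

First stop is the level that differs from this one by the dispersion term alone. There the step has a barrier of 23.2 kcal/mol in electronic energy above the minimum at the reactant end of the path at B3LYP/def2-SVP//B3LYP-D3(BJ)/def2-SVP in the gas phase. For the two ends, the same level has a reaction energy in electronic energy between the minima at the two ends of the path at B3LYP/def2-SVP//B3LYP-D3(BJ)/def2-SVP in the gas phase that comes to 2.8 kcal/mol. At B3LYP-D3(BJ)/def2-SVP, in electronic energy, the D3(BJ) dispersion term moves the barrier, counted from the minimum at the reactant end of the path, by 0.0 kcal/mol, which counts as about the same.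

Now keep the dispersion-corrected functional and change the basis set. This combination comes with a barrier of 25.4 kcal/mol in electronic energy above the minimum at the reactant end of the path at B3LYP-D3(BJ)/6-31G(d)//B3LYP-D3(BJ)/def2-SVP in the gas phase. Its end-to-end number is a reaction energy in electronic energy between the minima at the two ends of the path at B3LYP-D3(BJ)/6-31G(d)//B3LYP-D3(BJ)/def2-SVP in the gas phase that comes to 7.2 kcal/mol. Going from B3LYP-D3(BJ)/def2-SVP to B3LYP-D3(BJ)/6-31G(d)//B3LYP-D3(BJ)/def2-SVP, in electronic energy in the gas phase, raises the barrier, counted from the minimum at the reactant end of the path, by 2.3 kcal/mol.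

Next comes a second functional, with two basis sets in turn. The first of the pair has a barrier of 31.8 kcal/mol in electronic energy above the minimum at the reactant end of the path at M06-2X/6-311+G(d,p)//B3LYP-D3(BJ)/def2-SVP in the gas phase. Between the ends it has a reaction energy in electronic energy between the minima at the two ends of the path at M06-2X/6-311+G(d,p)//B3LYP-D3(BJ)/def2-SVP in the gas phase that comes to 10.8 kcal/mol. Going from B3LYP-D3(BJ)/def2-SVP to M06-2X/6-311+G(d,p)//B3LYP-D3(BJ)/def2-SVP, in electronic energy in the gas phase, raises the barrier, counted from the minimum at the reactant end of the path, by 8.6 kcal/mol.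

The second of the pair has a barrier of 35.5 kcal/mol in electronic energy above the minimum at the reactant end of the path at M06-2X/def2-TZVP//B3LYP-D3(BJ)/def2-SVP in the gas phase. Its end-to-end number is a reaction energy in electronic energy between the minima at the two ends of the path at M06-2X/def2-TZVP//B3LYP-D3(BJ)/def2-SVP in the gas phase that comes to 15.3 kcal/mol. Going from B3LYP-D3(BJ)/def2-SVP to M06-2X/def2-TZVP//B3LYP-D3(BJ)/def2-SVP, in electronic energy in the gas phase, raises the barrier, counted from the minimum at the reactant end of the path, by 12.3 kcal/mol.

The remaining level brings in a third functional, and the step there has a barrier of 35.6 kcal/mol in electronic energy above the minimum at the reactant end of the path at PBE0-D3(BJ)/def2-TZVP//B3LYP-D3(BJ)/def2-SVP in the gas phase. For the two ends, this calculation has a reaction energy in electronic energy between the minima at the two ends of the path at PBE0-D3(BJ)/def2-TZVP//B3LYP-D3(BJ)/def2-SVP in the gas phase that comes to 22.2 kcal/mol. Going from B3LYP-D3(BJ)/def2-SVP to PBE0-D3(BJ)/def2-TZVP//B3LYP-D3(BJ)/def2-SVP, in electronic energy in the gas phase, raises the barrier, counted from the minimum at the reactant end of the path, by 12.4 kcal/mol.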